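`COC(=O)[C:6]1=[CH:9][CH:1]=[CH:2][C@H:7]1[SiH3:5]>>COC(=O)[C:6]1([SiH3:5])[CH:9]=[CH:1][CH:2]=[CH:7]1`

`F[C:6]1=[CH:9][CH:1]=[CH:2][C@H:7]1[SiH3:5]>>F[C:6]1([SiH3:5])[CH:9]=[CH:1][CH:2]=[CH:7]1`

As drawn, from left to right, either reaction is a [1,5]-sigmatropic shift of a silyl group around a cyclopentadiene ring.

The single change between the two structures stands on C6: the methoxycarbonyl member carries a methoxycarbonyl group there, and the fluoro member carries a fluorine atom. Every other atom is common to both. Each reactant is a cyclopentadiene, a ring of five carbons. Its one saturated ring carbon, C7, bears a silyl group and one hydrogen. The ring atoms C6, C9, C1 and C2 form the diene, with double bonds at C6-C9 and C1-C2. C6 and C7 are directly bonded neighbours in the ring. In both members the Si5-C7 bond breaks and the Si5-C6 bond forms. Within the ring, C6-C9 drops to a single bond, C1-C2 drops to a single bond, C9-C1 rises to a double bond and C7-C2 rises to a double bond. The changed group sits on a reacting atom: C6 is the carbon at which the new bond to silicon forms. Each product is again a cyclopentadiene, now with C6 as its saturated ring carbon, bearing the silyl group and the changed group on that one atom, while C7 keeps its hydrogen as a doubly bonded ring carbon.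

For either member a barrier is the height above the reactant at its lowest located minimum; the barriers are given at B3LYP-D3(BJ)/def2-SVP, in the gas phase, all of them; gaps of 1.0 kcal/mol or less are left uncalled; the geometries come from B3LYP-D3(BJ)/def2-SVP for both kinds of energy, the harmonic frequencies from the same level; 298.15 K and 1 atm, ideal gas, are the conditions of the free energies.

In electronic energy, the methoxycarbonyl member has a barrier of 16.0 kcal/mol and the fluoro member one of 19.8 kcal/mol; the methoxycarbonyl member's is the lower by 3.8 kcal/mol.

The methoxycarbonyl member's barrier stands at 16.4 kcal/mol and the fluoro member's at 20.1 kcal/mol in free energy: the methoxycarbonyl member has the lower barrier, by 3.7 kcal/mol.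

From electronic energy to free energy the methoxycarbonyl member's barrier moves by +0.4 kcal/mol and the fluoro member's by +0.3 kcal/mol; the gap, the fluoro member's barrier less the methoxycarbonyl member's, goes from +3.8 kcal/mol to +3.7 kcal/mol: a move of 0.1 kcal/mol.

Across 132 counted pairs of 107 reactions in this class, a gap moves by 0.3 kcal/mol in the median where a barrier moves by 0.5 kcal/mol (sizes alone), and by 0.6 kcal/mol or less in eight pairs of ten; the order that is called in electronic energy, in 98 pairs, stands in free energy in 93, is turned round in none and is too close to call in 5; this pair is one of those counted.

With a further pair of the class in view, the gap in free energy is usually found within 0.6 kcal/mol of the gap in electronic energy; the barriers themselves move somewhat further: 0.5 kcal/mol in the median against 0.3 kcal/mol, less than twice as far; the 0.6 kcal/mol comes from the spread of the gaps' moves and says nothing of the error of the harmonic treatment.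

With 0.1 kcal/mol, the move of this pair's gap lies within the allowance of 0.6 kcal/mol; and the order stands: the lower barrier is the methoxycarbonyl member's in electronic energy and in free energy.

How often such an estimate holds was counted on some computed cases of the class; for further cases it may hold less often.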